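What is the barrier, you ask, for this amide to go round? Before any energy, look at the drawing.

`[O:7]=[C:2]([NH:8][c:5]1[c:6]([NH2:4])cc(C(=O)OC)c(OC2CCCC2)c1)[CH3:1]`

The step is a rotation about the bond from carbon to nitrogen in an N-aryl amide. The hinge is C2-N8. On its carbon end sit the methyl carbon C1 and the carbonyl oxygen O7; on its nitrogen end sit H8 and the ring carbon C5. The neighbouring ring carbon C6 bears an amino group, with H4 among its hydrogens, and that group lies beside the amide. Across the benzene ring, a methyl ester and a cyclopentyloxy group sit next to each other, away from the hinge. The source of coordinates and energies is OrbMol v2, which is a neural network potential.

The drawing leaves several questions open. Which group faces O7 at each end of the motion? What becomes of the hinge bond and of the nitrogen on the way over? Does H4 stay near O7? Does the ring hold still while the amide goes round?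

Take the sides first. C5 and H8 trade places: C5 is on the side of O7 before the turn, H8 after the turn. The dihedral angle O7-C2-N8-C5 goes from about -5° before the turn to -55° at the saddle point and to about 175° after the turn. At the saddle point the dihedral angle O7-C2-N8-H8 comes to 62°; it is about -175° before the turn and about -5° after the turn. At the saddle point C5 and H8 straddle the carbonyl plane and lean toward O7.

Now the hinge itself. C2-N8 reads 1.45 Å at the saddle point, against 1.36 Å before the turn and 1.38 Å after the turn. The angle sum at N8 goes from 359° before the turn to about 325° at the saddle point and to 360° after the turn. C2-C1 is 1.50 Å at the saddle point, against 1.51 Å before the turn and 1.51 Å after the turn.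

Then the neighbours. H4···O7 is 2.3 Å in the transition state, against 2.0 Å before the turn and 4.0 Å after the turn. A turn about C5-N8 comes with the motion. At the transition state the tilt about C5-N8, counted from flat, comes to about 85°; it is about 55° before the turn and about 45° after the turn. Just one of the two ways over the top was computed.

With the shapes in hand, we can return to your question. The scale is gas-phase electronic energy, from the first minimum, where nothing else is named. The path crosses a saddle point 15.5 kcal/mol above the start in electronic energy. The path was followed from a single starting conformer. The second minimum sits 1.6 kcal/mol above the first in electronic energy. From that second minimum the molecule faces a return barrier of 13.9 kcal/mol in electronic energy. Your answer also has a companion, 15.4 kcal/mol as the free energy of activation at 298 K (low modes treated after Grimme). The free energy of the step at 298 K comes to 1.3 kcal/mol. The potential was trained to match ωB97M-V in def2-TZVPD.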